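`F[C@H:3]([CH:2]=[CH2:4])[C@@H:8](c1ccccc1)[CH:5]=[CH2:7]`

Let us begin with what sits on the board. C3 carries a fluorine and the vinyl arm C4-C2, and its neighbour C8 carries a phenyl ring and the vinyl arm C5-C7. Written out, the step is `F[C@H:3]([CH:2]=[CH2:4])[C@@H:8](c1ccccc1)[CH:5]=[CH2:7]>>F/[CH:3]=[CH:2]/[CH2:4][CH2:7]/[CH:5]=[CH:8]/c1ccccc1`. C4-C7 forms and C3-C8 breaks. C2-C3 rises to a double bond, and C8-C5 rises to a double bond. C4-C2 drops to a single bond, and C5-C7 drops to a single bond. In the drawn product we find the fluorine on the double bond at C3 and the phenyl ring on the double bond at C8. As drawn, from left to right, this step is a Cope rearrangement. We take the boat path: at the transition state the reacting atoms form a ring of six atoms, in the boat form.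

The forecaster reasoned that eclipsing along the forming and breaking bonds would make the boat costly. The forecaster thought that the phenyl ring on C8 would stabilize partial radical character at that carbon. It reasoned that the fluorine on C3 would act in the same direction. From the structures one would expect C3-C8 to stretch considerably while C4 and C7 were still apart, so that the bond breaking should lead. The forecaster pictured a single saddle passed in one stage. It reasoned that both groups would stabilize the product end, and it concluded that the transition state should lie early.

Now we walk the path from the reactant end. What follows is electronic energy at B3LYP-D3(BJ)/def2-SVP in the gas phase, with each barrier counted from the minimum at the reactant end of the path, wherever nothing else is named. The bond orders are of Wiberg's kind, in the IAO basis. Our eyes stay on C4-C7 and C3-C8, the bond that forms and the bond that breaks. 2% into the stretch of the path in which the bonds change, the electronic energy at B3LYP-D3(BJ)/def2-SVP in the gas phase stands at 16.6 kcal/mol above the minimum at the reactant end of the path; C4-C7 is 2.84 Å long (bond order 0.01), C3-C8 is 1.67 Å long (0.87).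

Where does the transition state lie? The transition state is reached at 52% of the stretch of the path in which the bonds change. The blind forecast that the transition state would be early does not hold: judged by how far the bond changes have come at the transition state, 48% on average (under 40% early, over 60% late), the transition state is central; the per cent of the stretch says where it lies on the way, which is another measure.

How high does the saddle stand? The calculation gives a 45.3 kcal/mol barrier above the minimum at the reactant end of the path, in electronic energy at ωB97M-V/def2-TZVP//B3LYP-D3(BJ)/def2-SVP in the gas phase. Beside it stands a 35.0 kcal/mol barrier above the minimum at the reactant end of the path, in electronic energy at B3LYP-D3(BJ)/def2-SVP in the gas phase. The blind forecast of 35.0 kcal/mol for the barrier in electronic energy above the minimum at the reactant end of the path at B3LYP-D3(BJ)/def2-SVP in the gas phase came out exactly right, which counts as a hit.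

Do C4-C7 and C3-C8 change together, or one after the other? C3-C8 is half changed at 41% of the stretch of the path in which the bonds change, and C4-C7 is half changed at 64% of that stretch. At the transition state, C3-C8 is further along than C4-C7. On the sequence, the blind forecast that C3-C8 would change before C4-C7 along the path holds: along the path C3-C8 changes before C4-C7. Concerning the profile, the forecast that the path would run in one stage holds: the path runs in one stage.

One more look at C4-C7 and C3-C8. 96% into the stretch of the path in which the bonds change, the electronic energy at B3LYP-D3(BJ)/def2-SVP in the gas phase stands at 13.7 kcal/mol above the minimum at the reactant end of the path; C4-C7 is 1.73 Å long (bond order 0.89), C3-C8 is 2.65 Å long (0.03). The path goes on beyond the point at 96% of that stretch: the energy there is still 18.8 kcal/mol above the minimum at the product end of the path. The step comes out at a -5.1 kcal/mol reaction energy between the minima at the two ends of the path, in electronic energy at B3LYP-D3(BJ)/def2-SVP in the gas phase.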